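`CO[CH2:1][C@H:4](C#N)[O:8][C:7](C)=[O:3]`

I start with the ring: six reacting atoms, H1, C1, C4, O8, C7 and O3. Here is the step as drawn: `CO[CH2:1][C@H:4](C#N)[O:8][C:7](C)=[O:3]>>CO/[CH:1]=[CH:4]/C#N.C[C:7](=[O:8])[OH:3]`. As drawn, from left to right, this step is an ester pyrolysis (syn elimination of an acid from a carboxylic or carbonic ester).

I read the reactant, `CO[CH2:1][C@H:4](C#N)[O:8][C:7](C)=[O:3]`, atom by atom. C1 carries the methoxy group and H1. C4 carries the cyano group and O8. O8 is joined to C7, and C7 carries the methyl group and O3, the carbonyl oxygen. Following the ring, I see H1 facing O3 across it.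

Now the changes. The H1-C1 bond breaks. The C4-O8 bond breaks. The H1-O3 bond forms. C1-C4 rises to a double bond. O8-C7 rises to a double bond. C7-O3 drops to a single bond. Out come `CO/C=C/C#N` and `CC(=O)O`.

That leaves me with four questions. How high is the saddle point? Which zero am I counting from? What do other levels give on the same geometries? Where does the step end?

I fix the convention now: unless something else is named, barriers are counted from the reactant at its lowest located minimum and given in electronic energy, in the gas phase, at ωB97M-V/def2-TZVP//B3LYP-D3(BJ)/def2-SVP. For this saddle point, the calculation gives a barrier of 55.4 kcal/mol in electronic energy above the reactant at its lowest located minimum at ωB97M-V/def2-TZVP//B3LYP-D3(BJ)/def2-SVP in the gas phase.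

Next, the zero. The path has a minimum of its own at the reactant end, and that makes a second starting point. From the same saddle point I write down a barrier of 53.0 kcal/mol in electronic energy above the minimum at the reactant end of the path at ωB97M-V/def2-TZVP//B3LYP-D3(BJ)/def2-SVP in the gas phase.

Next, the level. I keep the structures and swap the energy evaluation. On the geometries optimised at B3LYP-D3(BJ)/def2-SVP, the saddle point's and those of the minima on both sides, the barrier in electronic energy above the reactant at its lowest located minimum in the gas phase comes to 49.2 kcal/mol at B3LYP-D3(BJ)/def2-SVP, 51.5 kcal/mol at B3LYP-D3(BJ)/6-31G(d), 50.7 kcal/mol at PBE0-D3(BJ)/def2-TZVP and 55.4 kcal/mol at ωB97M-V/def2-TZVP.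

I take the shifts one at a time. With B3LYP-D3(BJ)/def2-SVP as the reference, B3LYP-D3(BJ)/6-31G(d)//B3LYP-D3(BJ)/def2-SVP gives a barrier, counted from the reactant at its lowest located minimum, that is 2.3 kcal/mol higher, in electronic energy in the gas phase. With B3LYP-D3(BJ)/def2-SVP as the reference, PBE0-D3(BJ)/def2-TZVP//B3LYP-D3(BJ)/def2-SVP gives a barrier, counted from the reactant at its lowest located minimum, that is 1.5 kcal/mol higher, in electronic energy in the gas phase.

Last, the far end of the path. I note a reaction energy of -1.9 kcal/mol in electronic energy between the minima at the two ends of the path at B3LYP-D3(BJ)/def2-SVP in the gas phase. I close on a reaction energy of 0.4 kcal/mol in electronic energy between the minima at the two ends of the path at ωB97M-V/def2-TZVP//B3LYP-D3(BJ)/def2-SVP in the gas phase.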